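How close can a forecast from the bare structures come to the calculated barrier and transition state of this step?

Start with what the forecaster could see, and what not. It had the structures, the bonds that change, the level of theory and the medium, and it had no number from the calculation. You can stand where it stood, since the whole step can be drawn in one line: `[N-:9]=[N+:6]=[O:7].C=CC[CH:5]=[CH2:1]>>C=CC[C@@H:5]1[O:7][N:6]=[N:9][CH2:1]1`.

The step drawn here, read from left to right, is a 1,3-dipolar cycloaddition of nitrous oxide to an alkene.

Partner A is `[N-:9]=[N+:6]=[O:7]`, which bears N6, O7 and N9, and partner B is `C=CC[CH:5]=[CH2:1]`, which bears C1 and C5. Partner A has three atoms in a row, N9, N6 and O7, with the positive formal charge on N6 and the negative one on N9. Partner B holds two double bonds. C5-C1 is the one that reacts, and the other stays untouched in the chain on C5. Two bonds form, O7-C5 and N9-C1, and C5-C1 drops to a single bond, as does O7-N6. The product ring has five atoms: C5, O7, N6, N9 and C1.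

Now the reasoning from those drawings. The forecaster reasoned that nitrous oxide should be a sluggish partner, with low-lying frontier orbitals and a linear shape that would have to bend on the way to the cyclic transition state. It expected the alkene, with only its allyl group, to offer no strong activation. The forecaster judged that both points should push the barrier up.

The forecaster then turned to the two forming bonds and expected them to be unequal. It reasoned that the terminal nitrogen N9 should bond readily to the unsubstituted C1. It thought oxygen a poorer bond former toward carbon, and it expected O7-C5 to stay the longer distance.

The look of the transition state came last. The forecaster argued that two new bonds at the cost of one pi bond (a miscount, since C5-C1 and O7-N6 each lose a pi bond) should make the reaction strongly exothermic, which would argue for an early transition state. It judged that the bending of nitrous oxide and the barrier should push the structure further along. The forecaster concluded that the transition state should be central.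

Now for the calculation, one question at a time. The setting, unless another is named: electronic energy, ωB97M-V/def2-TZVP//B3LYP-D3(BJ)/def2-SVP, the gas phase, with a barrier measured from the separated molecules. The path runs in one stage. Between its two ends the calculation sets a reaction energy of -14.3 kcal/mol between the separate, relaxed molecules of the two sides, in electronic energy at ωB97M-V/def2-TZVP//B3LYP-D3(BJ)/def2-SVP in the gas phase. The climb between them is a barrier that comes to 28.0 kcal/mol above the separated molecules, in electronic energy at ωB97M-V/def2-TZVP//B3LYP-D3(BJ)/def2-SVP in the gas phase. The blind forecast of 27.0 kcal/mol for the barrier in electronic energy above the separated molecules at ωB97M-V/def2-TZVP//B3LYP-D3(BJ)/def2-SVP in the gas phase lies 1.0 kcal/mol under the calculated value and counts as a hit.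

Next come the distances, and the finished ring gives the yardstick for them: the optimised product has O7-C5 measuring 1.44 Å at the product end of the path and N9-C1 measuring 1.47 Å. On the saddle-point structure, the oxygen side has O7-C5 measuring 2.11 Å at the transition state. The forecast of 2.40 Å for O7-C5 is 0.29 Å longer than the calculated value. The nitrogen side has N9-C1 measuring 2.01 Å. The forecast of 2.10 Å for N9-C1 is 0.09 Å longer than the calculated value and counts as a hit.

To go beyond distances we need two more terms. By bond order is meant the Wiberg bond order in the IAO basis, by charge the IAO charge, at B3LYP-D3(BJ)/def2-SVP. Which way does charge move between the partners? The gap from the HOMO of partner B to the LUMO of partner A at B3LYP-D3(BJ)/def2-SVP, 6.6 eV, is smaller than the gap from the HOMO of partner A to the LUMO of partner B at B3LYP-D3(BJ)/def2-SVP, 9.4 eV. Partner B has given up 0.16 e of charge at the transition state, and partner A has taken up 0.16 e of charge at the transition state.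

How far have the bonds come? The two forming bonds show an O7-C5 bond order of 0.32 at the transition state and an N9-C1 bond order of 0.44. The bonds already present in the partners show a C5-C1 bond order of 1.50, an O7-N6 bond order of 1.39 and an N9-N6 bond order of 2.09. O7-C5 has covered 34% of the way to its product bond order, and N9-C1 has covered 45% of the way to its product bond order. On average the two forming bonds stand at 39% of their change in bond order, with a synchronicity of 0.86 at the transition state. As for where the saddle point stands on the path, the blind forecast that the transition state would be central does not hold: the saddle point is early.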